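Which bonds have to be made and broken, atom label by atom label, in `C/[N+:5]([CH2-:8])=[CH:1]\C#N.C[C:7]#[C:9]C=O>>C[N:5]1[CH2:8][C:9](C=O)=[C:7](C)[C@H:1]1C#N`, and what becomes of its barrier between two kinds of calculation on one set of geometries?

As drawn, from left to right, this step is a 1,3-dipolar cycloaddition of an azomethine ylide to an alkyne.

Two bonds have to be made, C1-C7 and C8-C9, and no bond on the drawn structures breaks. Take the ylide, `[CH2-:8]/[N+:5](C)=[CH:1]/C#N`, which offers the three atoms C8, N5 and C1 in a row. N5, between the other two, has a positive formal charge; it bears a methyl group, holds C8 by a single bond and holds C1 by a double bond. C8 is a methylene end with a negative formal charge. C1 bears one hydrogen and a cyano group. The alkyne, `C[C:7]#[C:9]C=O`, offers C7 and C9, joined by a triple bond. C7 bears a methyl group and C9 bears a formyl group. The labels pair the ends: C1, the carbon with the cyano group, joins C7, the carbon with the methyl group, and C8, the methylene end, joins C9, the carbon with the formyl group. C7-C9 drops to a double bond, and C1-N5 drops to a single bond.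

What is new in the product, `C[C:7]1=[C:9](C=O)[CH2:8][N:5](C)[C@@H:1]1C#N`, is a five-membered ring of N5, C8, C9, C7 and C1, with a double bond between C7 and C9 inside it. The drawn product carries no formal charges: N5 is a neutral ring nitrogen with its methyl group. C1 now bears its hydrogen, its cyano group, N5 and C7, and it is drawn as a stereocentre with one configuration.

The geometries come from B3LYP-D3(BJ)/def2-SVP; the barriers, electronic energies in the gas phase, count from the complex of the two partners. A complex of the two molecules lies 11.7 kcal/mol below them at B3LYP-D3(BJ)/def2-SVP, and the saddle point 4.7 kcal/mol below them: counted from the separated molecules the barrier would be negative, so the barriers here count from the complex. The depth of the complex is no sharp number here: in a double-zeta basis close partners borrow each other's basis functions, and that lowers both the complex and the transition state by a few kcal/mol against the separated molecules. At B3LYP-D3(BJ)/def2-SVP this step's barrier is 7.0 kcal/mol, at B3LYP-D3(BJ)/def2-TZVP 6.4 kcal/mol: a move by -0.6 kcal/mol. Over 137 steps of the class, computed alike, that change has a median of +0.9 kcal/mol; its middle eight tenths run from +0.2 kcal/mol to +1.4 kcal/mol: this step lies under the lower end of that span. The barrier at B3LYP-D3(BJ)/def2-SVP with the class's median added came within 0.7 kcal/mol of the barrier at B3LYP-D3(BJ)/def2-TZVP in eight of ten or more of these steps: allow for as much on a next step of the class. On this step itself 7.0 kcal/mol with the median added gives 7.9 kcal/mol, 1.5 kcal/mol from the 6.4 kcal/mol at B3LYP-D3(BJ)/def2-TZVP: outside that allowance; with nothing added the two barriers lie 0.6 kcal/mol apart; this step is one of the 137 steps counted.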